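The bonds to be made and broken stand in the drawn reaction, `C/[C:5](N)=[C:7](/C)[CH2:6][OH:8]>>C[C@:5](N)([OH:8])[C:7](C)=[CH2:6]`: C5-O8 is made and C6-O8 is broken. What changes in this step is this: a carbon-oxygen bond forms, a carbon-oxygen bond breaks, a carbon-carbon single bond becomes a double bond and a carbon-carbon double bond becomes a single bond; the class of this step holds steps that start from one molecule, taken from two public data sets and computed anew, that share one pattern of such changes with it. Of a structure only the changing bonds, and which of them have an atom in common, decide on membership; 10 non-hydrogen atoms is the largest member's size.

The reactant is an open-chain enamine and allylic alcohol. C5 carries a methyl group and an amino group, and a double bond joins it to C7. C7 carries a second methyl group and the methylene carbon C6, which bears the hydroxyl oxygen O8. The reacting atoms are O8 and the three-carbon chain C5, C7, C6, with C7 in the middle. C5-O8 forms at the carbon bearing the amino group, and C6-O8 breaks at the methylene carbon. In the same step C5-C7 drops to a single bond and C6-C7 rises to a double bond. At the saddle point C5, C7, C6 and O8 form a ring of four atoms. The product bears a new hydroxyl group on C5, beside the methyl group, the amino group and C7, and C5 is drawn as a stereocentre of one configuration. Its new double bond joins C7 to the methylene end C6.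

B3LYP-D3(BJ)/def2-SVP, gas phase, for energies, geometries and harmonic frequencies alike; in this class one molecule passes through the saddle point, and both barriers count from the minimum at the reactant end of the path. Vibrations keep half a quantum each even at absolute zero: the zero-point energy; its change on the way to the saddle point goes into the barrier. A correction of -2.5 kcal/mol leads from this step's barrier of 56.2 kcal/mol in electronic energy to 53.7 kcal/mol with zero-point energy. Four in five of 284 counted steps of the class show a correction from -3.2 kcal/mol to -1.6 kcal/mol, median -2.5 kcal/mol; this step's correction lies inside that range. On a further step of the class take 2.5 kcal/mol off the electronic barrier and keep a margin of 0.9 kcal/mol: that held in at least four of five counted steps. Here: 56.2 kcal/mol less 2.5 kcal/mol leaves 53.7 kcal/mol, against 53.7 kcal/mol computed: 0.0 kcal/mol apart, inside the margin.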